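`N#C[C:5]#[N+:2][O-:7].CC(=O)/[CH:9]=[CH:4]/N(C)C`

An acetyl group on C9, a dimethylamino group on C4 and a cyano group on C5 are the groups at the reacting atoms of `N#C[C:5]#[N+:2][O-:7].CC(=O)/[CH:9]=[CH:4]/N(C)C>>CC(=O)[C@H:9]1[O:7][N:2]=[C:5](C#N)[C@@H:4]1N(C)C`. The step drawn here, read from left to right, is a 1,3-dipolar cycloaddition of a nitrile oxide to an alkene.

What is each molecule on the left? The nitrile oxide is a chain of three atoms, C5, N2 and O7: C5-N2 is drawn triple, N2 bears a positive formal charge and O7 a negative one. The alkene has C4-C9 as its double bond, one hydrogen on each of the two carbons, and its two substituents trans across it.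

What stands on the right? One molecule, with a five-membered ring running C9, O7, N2, C5, C4. It bears no formal charge.

Which bonds are new, and which are gone? Two bonds form: C5-C4 joins the carbon of the nitrile oxide to the carbon with the amino group, and O7-C9 joins the oxygen to the carbon with the acetyl group. No bond between two atoms is gone. C4-C9 drops to a single bond, and C5-N2 is left as a double bond.

What do the new bonds make of the two alkene carbons? C9 now bears O7 beside its acetyl group, C4 bears C5 beside its dimethylamino group, and both are stereocentres, each drawn with a defined configuration.

Each reaction energy is taken between the separate, relaxed molecules of the two sides; the comparison is of electronic energies in the gas phase; both levels are run on one set of geometries, from B3LYP-D3(BJ)/def2-SVP. For this step the calculation gives a reaction energy of -34.9 kcal/mol at M06-2X/def2-TZVP and of -40.0 kcal/mol at ωB97M-V/def2-TZVP, a shift of -5.1 kcal/mol. In this class, with 1,539 steps counted, the shift has its median at -4.3 kcal/mol; -5.1 kcal/mol to -3.3 kcal/mol holds eight of ten; among those counted, this step lies at the lower end of that span. With a further step of this class in hand, the class's rule gives that step's reaction energy at ωB97M-V/def2-TZVP as the one at M06-2X/def2-TZVP less 4.3 kcal/mol, give or take 1.0 kcal/mol, that span's farthest reach from its median; that margin is on the change of level alone. Worked on this step, -34.9 kcal/mol less 4.3 kcal/mol makes -39.2 kcal/mol; the value computed at ωB97M-V/def2-TZVP is -40.0 kcal/mol, 0.8 kcal/mol away, inside the margin.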